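Frontier orbital energies open this discussion, and they belong to the two molecules of the step `[CH:3]#[N+:4][NH-:9].C[C:7](C)=[N:6]CC#N>>C[C:7]1(C)[NH:9][N:4]=[CH:3][N:6]1CC#N`. Partner A is `[CH:3]#[N+:4][NH-:9]`, which bears C3, N4 and N9, and partner B is `C[C:7](C)=[N:6]CC#N`, which bears N6 and C7. Partner A has the HOMO of partner A at -6.5 eV at B3LYP-D3(BJ)/def2-SVP and the LUMO of partner A at -0.7 eV at B3LYP-D3(BJ)/def2-SVP. Partner B has the HOMO of partner B at -7.1 eV at B3LYP-D3(BJ)/def2-SVP and the LUMO of partner B at -0.6 eV at B3LYP-D3(BJ)/def2-SVP. Which pairing of an occupied with an empty orbital lies closer in energy? The gap from the HOMO of partner B to the LUMO of partner A at B3LYP-D3(BJ)/def2-SVP, 6.4 eV, is larger than the gap from the HOMO of partner A to the LUMO of partner B at B3LYP-D3(BJ)/def2-SVP, 5.9 eV.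

As drawn, from left to right, this step is a 1,3-dipolar cycloaddition of a nitrile imine to an imine.

The structures state what has to happen. C3 carries one hydrogen and is triply bonded to N4, which bears the positive formal charge; N9, with its hydrogen, bears the negative one. In partner B, C7 carries two methyl groups and is doubly bonded to N6, whose other substituent is a methylene bearing the cyano group. Two bonds form, C3-N6 and N9-C7, while C3-N4 drops to a double bond and N6-C7 drops to a single bond. The product as drawn holds a five-membered ring. Two questions stay open: do the two new bonds grow at one pace, and how much of the change has happened by the saddle point?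

The optimised transition state, in which the reacting atoms form a ring of five atoms, has C3-N6 at 2.05 Å and N9-C7 at 2.59 Å at the transition state. Against these stand a C3-N6 distance of 1.40 Å at the product end of the path and an N9-C7 distance of 1.48 Å. By bond order is meant the Wiberg bond order in the IAO basis, by charge the IAO charge, at B3LYP-D3(BJ)/def2-SVP. The saddle point carries C3-N6 with a bond order of 0.34 at the transition state and N9-C7 with a bond order of 0.10. C3-N6 has covered 31% of the way to its product bond order, and N9-C7 has covered 11% of the way to its product bond order. Along the path C3-N6 changes before N9-C7, and the path runs in two stages through a single transition state, with no minimum between them. Where does this point stand between the two ends? The saddle point is early. Which partner gives up electrons on the way there? Partner B has given up 0.14 e of charge at the transition state, and partner A has taken up 0.14 e of charge at the transition state.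

How high is the climb? Unless something else is named, an energy here is a free energy (low modes after Grimme, 1 M) at ωB97M-V/def2-TZVP on geometries from B3LYP-D3(BJ)/def2-SVP in the gas phase, and a barrier is counted from the separated molecules. The calculation gives a barrier of 18.7 kcal/mol in free energy (low modes after Grimme, 1 M) above the separated molecules at ωB97M-V/def2-TZVP//B3LYP-D3(BJ)/def2-SVP in the gas phase. What does it cost to bend each partner into shape? In the calculation, the electronic distortion energy of partner B at B3LYP-D3(BJ)/def2-SVP in the gas phase, 1.8 kcal/mol, is smaller than that of partner A, 15.8 kcal/mol. In the computed balance, the 15.8 kcal/mol of electronic energy to distort partner A, the 1.8 kcal/mol of electronic energy to distort partner B and the electronic interaction energy of -14.6 kcal/mol between them add up to the barrier of 3.0 kcal/mol in electronic energy above the separated molecules at B3LYP-D3(BJ)/def2-SVP in the gas phase. Where does the step end? Computed for the two sides is a reaction energy in free energy (low modes after Grimme, 1 M) between the separate, relaxed molecules of the two sides at ωB97M-V/def2-TZVP//B3LYP-D3(BJ)/def2-SVP in the gas phase that comes to -44.2 kcal/mol.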